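Bonds to make, bonds to break: you read both off the labels in this drawing, `C[N+:2]([C-:3](OC(F)(F)F)[CH:9]=[CH2:5])=[CH2:7]>>C[N:2]1[C:3](OC(F)(F)F)=[CH:9][CH2:5][CH2:7]1`. As drawn, from left to right, this step is a 1,5-electrocyclisation of a C-vinyl azomethine ylide. Which bond has to be made? C7-C5 forms, between two carbons that share no bond in the reactant. Which bond has to be broken outright? None: every pair of atoms joined in the reactant stays joined in the product. Three bonds change their order as drawn. C3-C9 rises to a double bond. N2-C7 drops to a single bond. C9-C5 drops to a single bond.

Now, what is the reactant? It is an open chain of five atoms, running C7, N2, C3, C9, C5. C7 is a methylene end, joined by a double bond to N2. N2 carries the formal plus charge and a methyl group. C3 carries the formal minus charge and a trifluoromethoxy group, joined through its oxygen, and it bears no hydrogen. C9 bears one hydrogen. C5, at the other end of the chain, is a second methylene end, joined to C9 by a double bond. What about the methyl group and the trifluoromethoxy group? No bond to either of them changes.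

And what do you get? You get `C[N:2]1[CH2:7][CH2:5][CH:9]=[C:3]1OC(F)(F)F`, a five-membered ring of N2 and four carbons with no formal charges, closed by the new bond C7-C5. Its one double bond lies between C3 and C9, the trifluoromethoxy group stays on C3, and C5 and C7 are both methylene groups of the ring.

Gas phase, electronic energies, barriers from the reactant at its lowest located minimum; the geometries come from B3LYP-D3(BJ)/def2-SVP. This step's barrier is 10.4 kcal/mol at B3LYP-D3(BJ)/def2-SVP and 11.0 kcal/mol at B3LYP-D3(BJ)/def2-TZVP: it moves by +0.6 kcal/mol. Of its class 93 steps are computed alike: for them that move has a median of +0.5 kcal/mol, and eight of ten lie between +0.3 kcal/mol and +1.0 kcal/mol: this step lies inside that span. A small median move, +0.5 kcal/mol: what counts on a next step of this class computed alike is the allowance, 0.5 kcal/mol around the barrier at B3LYP-D3(BJ)/def2-SVP with the median added: it held in eight of ten or more of these steps. For this step the sum is 10.9 kcal/mol and the barrier at B3LYP-D3(BJ)/def2-TZVP 11.0 kcal/mol: 0.1 kcal/mol apart, within the allowance; taken as it is, the barrier at B3LYP-D3(BJ)/def2-SVP misses that at B3LYP-D3(BJ)/def2-TZVP by 0.6 kcal/mol; this step is one of the 93 steps counted.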